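`[Cu:4]<-1(<-[CH:2](=[CH2:1]1)COc1ccc2CCNCCc2c1)([B:5]1OCCO1)<-[C:3]1N(C=CN1c1c(cc(C)cc1C)C)c1c(cc(cc1C)C)C`

Three groups sit next to the copper atom Cu4 in this step. `[Cu:4]<-1(<-[CH:2](=[CH2:1]1)COc1ccc2CCNCCc2c1)([B:5]1OCCO1)<-[C:3]1N(C=CN1c1c(cc(C)cc1C)C)c1c(cc(cc1C)C)C>>[Cu:4]([C@H:2](COc1cc2CCNCCc2cc1)[CH2:1][B:5]1OCCO1)<-[C:3]1N(C=CN1c1c(C)cc(C)cc1C)c1c(cc(C)cc1C)C`. At the start Cu4 bears a dimesityl imidazolylidene carbene and a boryl group. The third neighbour is the alkene of C1 and C2, and C2 carries an aryloxymethyl group that ends in a fused ring amine. B5 lies in a dioxaborolane ring, and a mesityl ring sits on each nitrogen of the carbene. An arrow marks a ligand atom that lends electrons to the metal, and arrows from neighbouring carbons stand for one side-on hold. What happens here is the shift of a boryl group from copper to the end carbon of a bound alkene. As the drawing has it, C1-B5 forms, and Cu4-B5 and Cu4-C1 break. Both energies and geometries were obtained with OrbMol v2, which is a neural network potential; OrbMol v2 approximates ωB97M-V/def2-TZVPD, and a small network trained at that level on similar steps corrected both geometries and energies. All three points were treated as singlets. No other reactive group of the molecule was tried.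

The forecaster had the structures, the type of step, the method and a remark on the start, but no number. The forecaster read the boryl group as a strong donor with an empty p orbital, held on copper by a fairly weak, polar bond, and it took the alkene to be only loosely held, with little back-donation from the metal. It reasoned that C1 would lean toward the empty orbital on B5 while C2 slid into a firm sigma bond to copper, with the less hindered end carbon meeting boron and the electron-withdrawing ether oxygen stabilising the copper-bound carbon. It judged that the remote ring amine would do little and that the carbene would act as a strong, nearly spectator donor, its mesityl flanks mildly crowding the metal yet favouring an almost linear product. It expected a low barrier, given an unhindered and quite Lewis acidic dioxaborolane ring. It reasoned that the step would run strongly downhill, as a weak copper-boron bond and a carbon-carbon pi bond gave way to strong carbon-boron and copper-carbon sigma bonds and the crowded metal centre relaxed. It also expected only a modest stretch of Cu4-B5 in the transition structure, with boron keeping contact with copper while bonding to C1.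

Values are gas-phase electronic energy, counted from the starting minimum. The step passes over a barrier that comes to 10.1 kcal/mol. One starting conformer lies behind the barrier. The guess for the barrier, 10.0 kcal/mol, ended up 0.1 kcal/mol too low. The second minimum sits 23.2 kcal/mol below the first, and the end minimum faces an activation barrier of 33.3 kcal/mol for the way back. On end minus start the forecaster gave -24.0 kcal/mol, which is 0.8 kcal/mol too low.

The lengths around the metal come next. Cu4-B5 is 2.04 Å both at the outset and at the top. For Cu4-B5 at the saddle the forecast came to 2.20 Å, 0.16 Å too long. Cu4-C1 is 2.00 Å at the outset, 1.98 Å at the top and 2.94 Å at the finish. At the outset Cu4-C2 is 2.08 Å, at the top 2.00 Å, at the finish 1.95 Å. C2-C1 reads 1.48 Å at the top, against 1.39 Å at the outset and 1.54 Å at the finish. The carbene carbon completes the set around copper. Cu4-C3 measures 1.89 Å at the top, against 1.96 Å at the outset and 1.92 Å at the finish. In the drawn product, Cu4 holds C2 and C3, and the dioxaborolane ring hangs from C1. At the finish C1-B5 is 1.56 Å. The direction of addition was set by the drawing and not chosen by the calculation, and the direction that puts Cu4 on C1 is not part of this account. No length is given for C1-B5 at the saddle, where the method is less certain.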